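Bonds to make and break in `C1CCC([c:3]2[n:11][n:8][cH:2][n:4][n:10]2)C1.C[C:6]#[CH:5]>>C[C:6]1=[CH:5][C@@H:2]2[N:8]=[N:11][C@@:3]1(C1CCCC1)[N:10]=[N:4]2`: C2-C5 and C3-C6 form, and the other changes are changes of bond order. As drawn, from left to right, this step is a Diels-Alder reaction of an azine with an alkyne. The azine is `[cH:2]1[n:8][n:11][c:3](C2CCCC2)[n:10][n:4]1`, a tetrazine: a six-membered ring of two carbons, C2 and C3, and four nitrogens, paired as N4 with N10 and N8 with N11. C2 carries a hydrogen and C3 a cyclopentyl group. The alkyne is `[CH:5]#[C:6]C`, propyne, with a hydrogen on its terminal carbon C5 and the methyl group on C6. The hydrogen-bearing ring carbon meets the hydrogen-bearing alkyne carbon, and the cyclopentyl-bearing carbon meets the methyl-bearing one. In the ring, C2-N4, C2-N8, N10-C3 and N11-C3 drop to single bonds, while N4-N10 and N8-N11 rise to double bonds. C5-C6 drops from a triple to a double bond. No bond breaks. New in `C[C:6]1=[CH:5][C@H:2]2[N:4]=[N:10][C@:3]1(C1CCCC1)[N:11]=[N:8]2` is a bicyclic skeleton: the bridgeheads C2, with its hydrogen, and C3, with its cyclopentyl group, are joined by three two-atom bridges, the two nitrogen pairs and the C5-C6 unit. Gas phase, electronic energies, barriers from the separated molecules; the geometries come from B3LYP-D3(BJ)/def2-SVP. -9.7 kcal/mol: by so much this step's barrier moves from B3LYP/def2-SVP, 24.7 kcal/mol, to B3LYP-D3(BJ)/def2-SVP, 15.0 kcal/mol. In its class the 182 steps computed alike have a median move of -9.1 kcal/mol; eight of ten are found in the span from -10.9 kcal/mol to -7.2 kcal/mol: this step lies inside that span. The class's median added to the barrier at B3LYP/def2-SVP estimates the barrier at B3LYP-D3(BJ)/def2-SVP for a next step computed alike, 1.9 kcal/mol being the allowance: the sum lay that near in eight of ten or more of the steps counted. Taken as it is, this step's barrier at B3LYP/def2-SVP misses the one at B3LYP-D3(BJ)/def2-SVP by 9.7 kcal/mol; once the median is added the distance is 0.6 kcal/mol (the sum: 15.6 kcal/mol): within the allowance. None of the 182 steps counted is this step.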